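`N#CC[N:6]=[N+:4]=[N-:8].C[C:3](C)=[CH2:5]>>C[C:3]1(C)[N:6](CC#N)[N:4]=[N:8][CH2:5]1`

`N#CC[N:6]=[N+:4]=[N-:8].CC(=O)[C:3](C)=[CH2:5]>>CC(=O)[C@:3]1(C)[N:6](CC#N)[N:4]=[N:8][CH2:5]1`

The two reactions drawn here belong to one class: read from left to right, each is a 1,3-dipolar cycloaddition of an azide to an alkene.

One group differs between the two drawings: on C3 of the alkene, the methyl member has a methyl group where the acetyl member has an acetyl group. Everything else is shared. The azide is the same molecule in both reactions, a chain N6, N4, N8 with a cyanomethyl group on N6, a formal positive charge on N4 and a formal negative charge on N8. The alkene has its double bond between C3 and C5; C5 is a terminal methylene carbon, and C3 carries, beside the group that varies, a methyl group common to both members. In both reactions two bonds form: N6-C3 forms between the substituted azide nitrogen and the substituted alkene carbon, and N8-C5 forms between the terminal azide nitrogen and the methylene carbon. No bond breaks outright. C3-C5 drops to a single bond, and N6-N4 drops to a single bond. The varied group stands directly on C3, an atom that gains a bond. Each product is a five-membered ring of C3, N6, N4, N8 and C5, with a double bond between N4 and N8 and the cyanomethyl group on N6. Its C3 carries two methyl groups in the methyl member, and one methyl and one acetyl group in the acetyl member.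

A gap is called only where it is larger than 1.0 kcal/mol; the geometries come from B3LYP-D3(BJ)/def2-SVP for both kinds of energy, the harmonic frequencies from the same level; the two barriers have the same kind of zero: the separated molecules; every barrier below is computed at B3LYP-D3(BJ)/def2-SVP in the gas phase; a zero-point-corrected energy holds the electronic energy and the zero-point energy of the harmonic vibrations.

In electronic energy, the methyl member has a barrier of 12.2 kcal/mol and the acetyl member one of 9.0 kcal/mol; between the two lies a gap of 3.2 kcal/mol, the acetyl member being the lower.

In the zero-point-corrected energy one finds a barrier of 13.3 kcal/mol for the methyl member and of 10.1 kcal/mol for the acetyl member: the two lie 3.2 kcal/mol apart, and the acetyl member has the lower barrier.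

Between electronic energy and the zero-point-corrected energy the two barriers move by +1.1 kcal/mol (the methyl member) and +1.1 kcal/mol (the acetyl member); the gap, the acetyl member's barrier less the methyl member's, stays at -3.2 kcal/mol: unchanged to the tenth.

Among 837 counted pairs that 758 reactions of the class form, barriers move by 1.2 kcal/mol in the median, gaps by 0.1 kcal/mol, each taken without its sign; in eight of ten pairs the gap moves by 0.2 kcal/mol at most; where the gap is called in electronic energy, in 487 pairs, the order holds in the zero-point-corrected energy in 466, turns in none and is too close to call in 21; this pair is one of those counted.

Where a further pair of the class comes in, the gap in electronic energy stands for the gap in the zero-point-corrected energy, give or take 0.2 kcal/mol in eight cases of ten; against a gap's 0.1 kcal/mol, a barrier's own median move is 1.2 kcal/mol: twice as much or more; these numbers leave aside how near the harmonic treatment comes to the truth.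

For this pair the gap's move is 0.0 kcal/mol: within the 0.2 kcal/mol that covers eight cases of ten; the order of the two holds, with the acetyl member the lower in electronic energy as in the zero-point-corrected energy.

How often such an estimate holds was counted on some computed cases of the class; for further cases it may hold less often.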